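`CCOC(=O)N1C[C:8](=[O+:4][O-:2])C1`

One bond has to be made, C8-O2, and none has to be broken, in the step drawn as `CCOC(=O)N1C[C:8](=[O+:4][O-:2])C1>>CCOC(=O)N1C[C:8]2(C1)[O:4][O:2]2`. Drawn double on the left, C8-O4 drops to a single bond on the right. As drawn, from left to right, this step is a closure of a carbonyl oxide to a dioxirane.

The reactant, `CCOC(=O)N1C[C:8](=[O+:4][O-:2])C1`, carries a four-membered ring of three carbons and one nitrogen, and the nitrogen bears an ethoxycarbonyl group. That ring and that group appear unchanged on both sides of the arrow. The atoms that matter form a chain of three: C8, a member of the ring, is joined to O4, and O4 is joined to O2. O4 carries a formal positive charge and O2 a formal negative one. C8 has three neighbours here, O4 and two ring carbons, while O2 has a single neighbour, O4.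

The product, `CCOC(=O)N1C[C:8]2(C1)[O:4][O:2]2`, holds a three-membered ring of one carbon and two oxygens, and this ring shares one carbon with the four-membered ring. Its drawing has no formal charges. C8 now has four neighbours and O2 has two. The structures state what has to change. They give neither the height of the barrier nor its position, and the discussion that comes next stays with this one path.

For what comes next, the level is B3LYP-D3(BJ)/def2-SVP in the gas phase, the energies are given in electronic energy and a barrier is counted from the minimum at the reactant end of the path, unless something else is named. Bond orders are Wiberg bond orders in the IAO basis.

Where does the transition state lie? 6% of the stretch of the path in which the bonds change lies before the transition state. The atoms to look at are C8 and O2: at 6% of the stretch of the path in which the bonds change, the electronic energy at B3LYP-D3(BJ)/def2-SVP in the gas phase is 19.0 kcal/mol above the minimum at the reactant end of the path, with C8-O2 at 1.97 Å (bond order 0.38).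

How far has the bond change come at the transition state? Judged by how far the bond change has come at the transition state, 11% (under 40% early, over 60% late), the transition state is early; the per cent of the stretch says where it lies on the way, which is another measure. Along the path the bonds change in one stage.

How high is the barrier? The calculation gives a barrier of 19.0 kcal/mol at B3LYP-D3(BJ)/def2-SVP in the gas phase, in electronic energy, above the minimum at the reactant end of the path. Beside it stands a barrier of 16.2 kcal/mol at ωB97M-V/def2-TZVP//B3LYP-D3(BJ)/def2-SVP in the gas phase, in electronic energy, above the minimum at the reactant end of the path.

At what place on the path is C8-O2 half changed? C8-O2 is half changed at 40% of the stretch of the path in which the bonds change.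

Turning again to C8 and O2, at 76% of the stretch of the path in which the bonds change, the electronic energy at B3LYP-D3(BJ)/def2-SVP in the gas phase is 1.9 kcal/mol below the minimum at the reactant end of the path, with C8-O2 at 1.57 Å (bond order 0.84).

From the point at 76% of that stretch the energy has 23.0 kcal/mol yet to fall to the minimum at the product end of the path. The step as a whole has a reaction energy of -24.9 kcal/mol at B3LYP-D3(BJ)/def2-SVP in the gas phase, in electronic energy, between the minima at the two ends of the path.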